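Let us begin with the bonds, and read them off this reaction: `CC(C)(C)C[CH2:2][c:5]1[n:8][o:9][c:6](=O)[o:1]1>>CC(C)(C)C[CH2:2][N:8]=[C:5]=[O:1].O=[C:6]=[O:9]`. One bond has to form, C2-N8. Three have to break: C2-C5, N8-O9 and C6-O1. C5-O1 rises to a double bond, as does O9-C6.

Look at what this does to the ring. C5, N8, O9, C6 and O1 make up a five-membered ring in the reactant. C2, the methylene carbon of the chain with the tert-butyl group at its far end, is bonded to C5. Once those three bonds are cut, the ring is gone and two molecules stand on the board. C2 now sits on N8, and N8, C5 and O1 remain bonded in a row. C6 leaves with O9 and with the oxygen it already carried. The chain has moved from a carbon of the ring to a nitrogen.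

As drawn, from left to right, this step is a loss of carbon dioxide from a dioxazolone to an isocyanate (the Lossen type).

We have questions for the calculation. How high is the saddle point between these two sides? How far does that number differ from one level of theory to another? And what energy lies between the two sides, level by level? The saddle point and the minima on both sides were optimised at B3LYP-D3(BJ)/def2-SVP, and each other level we use is a single point on those geometries. The level is B3LYP-D3(BJ)/def2-SVP in the gas phase and the energies are given in electronic energy, unless something else is named; a barrier is counted from the reactant at its lowest located minimum.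

We take the differences first, one functional after another. With the basis set held and the functional changed, going from B3LYP-D3(BJ)/def2-SVP to PBE0-D3(BJ)/def2-SVP//B3LYP-D3(BJ)/def2-SVP, in electronic energy in the gas phase, raises the barrier, counted from the reactant at its lowest located minimum, by 7.4 kcal/mol. With that basis set still in place and another functional, going from B3LYP-D3(BJ)/def2-SVP to ωB97X-D/def2-SVP//B3LYP-D3(BJ)/def2-SVP, in electronic energy in the gas phase, raises the barrier, counted from the reactant at its lowest located minimum, by 7.2 kcal/mol. With that last functional kept and the basis set changed as well, going from B3LYP-D3(BJ)/def2-SVP to ωB97X-D/6-311+G(d,p)//B3LYP-D3(BJ)/def2-SVP, in electronic energy in the gas phase, raises the barrier, counted from the reactant at its lowest located minimum, by 1.5 kcal/mol.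

How high, then, is the saddle point at each level? We write down a 39.1 kcal/mol barrier in electronic energy above the reactant at its lowest located minimum at B3LYP-D3(BJ)/def2-SVP in the gas phase. Beside it goes a 46.4 kcal/mol barrier in electronic energy above the reactant at its lowest located minimum at PBE0-D3(BJ)/def2-SVP//B3LYP-D3(BJ)/def2-SVP in the gas phase. The next line on the board carries a 46.2 kcal/mol barrier in electronic energy above the reactant at its lowest located minimum at ωB97X-D/def2-SVP//B3LYP-D3(BJ)/def2-SVP in the gas phase. The line under that one carries a 40.6 kcal/mol barrier in electronic energy above the reactant at its lowest located minimum at ωB97X-D/6-311+G(d,p)//B3LYP-D3(BJ)/def2-SVP in the gas phase.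

Now the remaining question, the energy between the two sides of the reaction. The new column starts with a -38.0 kcal/mol reaction energy in electronic energy between the separate, relaxed molecules of the two sides at B3LYP-D3(BJ)/def2-SVP in the gas phase. Under it we put a -32.3 kcal/mol reaction energy in electronic energy between the separate, relaxed molecules of the two sides at PBE0-D3(BJ)/def2-SVP//B3LYP-D3(BJ)/def2-SVP in the gas phase. Then comes a -36.2 kcal/mol reaction energy in electronic energy between the separate, relaxed molecules of the two sides at ωB97X-D/def2-SVP//B3LYP-D3(BJ)/def2-SVP in the gas phase. We close the column with a -40.9 kcal/mol reaction energy in electronic energy between the separate, relaxed molecules of the two sides at ωB97X-D/6-311+G(d,p)//B3LYP-D3(BJ)/def2-SVP in the gas phase.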